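`C=[CH:6]/[C:7](N)=[C:8](/N)O`

In this case the reacting carbons form a chain of three. C6 carries H6 and is double-bonded to a terminal methylene group. C7 carries an amino group and C8 carries an amino group and a hydroxy group, and C7 and C8 are joined by a double bond. The step as drawn is `C=[CH:6]/[C:7](N)=[C:8](/N)O>>C=[C:6]1[C:8](N)(O)[CH:7]1N`. Read from left to right, H6 passes from C6 to C7 and a new bond joins C6 to C8. A three-membered ring of C6, C7 and C8 closes, with the methylene group outside it on C6. C7-H6 and C8-C6 form, C6-H6 breaks, and C8-C7 drops to a single bond.

From these structures the forecaster reasoned that C6 could not accept the new bond to C8 while still holding H6. It reasoned that the hydrogen departure and the ring closure would be coupled in a single transition state. The path should then have no stable intermediate and should run in one stage. The forecaster pictured the hydrogen moving with hydridic character from C6 toward C7. It expected C6-H6 to loosen first, with C7-H6 only partly made at the saddle point and C8-C6 still long. The forecaster concluded that the transition state would be central, with the ring closure still incomplete there. For the energy, the forecaster mistook the move of H6, which crosses the C6-C7 single bond, for a hydrogen shift across a carbon-carbon double bond, and argued that such a shift would be very costly. It expected the building of a three-membered ring to add to that cost.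

The path can now be followed from the reactant end. Unless something else is named, an energy here is an electronic energy at B3LYP-D3(BJ)/def2-SVP in the gas phase, and a barrier is counted from the minimum at the reactant end of the path. By bond order is meant the Wiberg bond order in the IAO basis. Around C6, 25% into the stretch of the path in which the bonds change, the electronic energy at B3LYP-D3(BJ)/def2-SVP in the gas phase stands at 72.5 kcal/mol above the minimum at the reactant end of the path; C7-H6 is 2.11 Å long (bond order 0.01), C8-C6 is 1.82 Å long (0.35), C6-H6 is 1.10 Å long (0.90).

Where does the transition state lie? The transition state comes at 71% of the stretch of the path in which the bonds change. The blind forecast that the transition state would be central holds: judged by how far the bond changes have come at the transition state, 49% on average (under 40% early, over 60% late), the transition state is central; the per cent of the stretch says where it lies on the way, which is another measure.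

How high is the barrier? The calculation gives a 99.8 kcal/mol barrier in electronic energy above the minimum at the reactant end of the path at ωB97M-V/def2-TZVP//B3LYP-D3(BJ)/def2-SVP in the gas phase. Beside it stands a 98.2 kcal/mol barrier in electronic energy above the minimum at the reactant end of the path at B3LYP-D3(BJ)/def2-SVP in the gas phase. The blind forecast of 52.0 kcal/mol for the barrier in electronic energy above the minimum at the reactant end of the path at B3LYP-D3(BJ)/def2-SVP in the gas phase lies 46.2 kcal/mol under the calculated value.

Do the bonds change together or one after the other? Along the path C8-C6 changes before C7-H6. For the two bonds of H6, the blind forecast that C6-H6 would change before C7-H6 along the path does not hold: along the path C6-H6 and C7-H6 change together. The forecast that the path would run in one stage holds: the path has a single stage.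

For H6 at C6 and C7, 76% into the stretch of the path in which the bonds change, the electronic energy at B3LYP-D3(BJ)/def2-SVP in the gas phase stands at 97.0 kcal/mol above the minimum at the reactant end of the path; C7-H6 is 1.51 Å long (bond order 0.34), C8-C6 is 1.55 Å long (0.85), C6-H6 is 1.26 Å long (0.47). The guess that C8-C6 would lag behind C6-H6 does not hold: C8-C6 leads, and near the saddle point it is shorter than the forecaster expected. The point at 76% of that stretch is not the path's end: its energy stands 62.7 kcal/mol above the minimum at the product end of the path. The step carries a 34.3 kcal/mol reaction energy in electronic energy between the minima at the two ends of the path at B3LYP-D3(BJ)/def2-SVP in the gas phase.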